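Which bonds change in `C[SiH:1](C)[C:8](c1cccnc1)=[O:9]>>C[SiH:1](C)[O:9][C:8]c1cccnc1`, and what should I allow for when I read its barrier?

Two bonds are at stake: Si1-O9 has to be made and Si1-C8 has to be broken. As drawn, from left to right, this step is a 1,2-shift of silicon from carbon to oxygen in an acylsilane. Start with the reactant, `C[SiH:1](C)[C:8](=[O:9])c1cccnc1`. Its silicon atom, Si1, carries two methyl groups and one hydrogen, and its fourth bond goes to the carbonyl carbon C8. C8 is double-bonded to O9, and its remaining bond goes to a pyridine ring, a six-membered ring with one nitrogen atom. The ring carbon attached to C8 stands meta to that nitrogen. In the reactant, O9 is bonded to C8 alone. Now look at the product, `C[SiH:1](C)[O:9][C:8]c1cccnc1`. O9 bridges Si1 and C8 through the new Si1-O9 bond, and C8-O9 drops to a single bond. C8 now bears two substituents, O9 and the pyridine ring, and is drawn as a carbene carbon with no hydrogen on it.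

The geometries come from B3LYP-D3(BJ)/def2-SVP; the barriers, electronic energies in the gas phase, count from the reactant at its lowest located minimum. From B3LYP-D3(BJ)/def2-SVP to B3LYP-D3(BJ)/def2-TZVP this step's barrier goes from 36.9 kcal/mol to 33.4 kcal/mol: by -3.5 kcal/mol. Eight of ten of the 87 steps of its class computed alike show a move between -4.1 kcal/mol and -3.2 kcal/mol, with a median of -3.6 kcal/mol: this step lies inside that span. What carries over to a next step computed alike is the barrier at B3LYP-D3(BJ)/def2-SVP plus the class's median, with an allowance of 0.5 kcal/mol, as an estimate of the barrier at B3LYP-D3(BJ)/def2-TZVP: of the steps counted, eight of ten or more bear that out. If nothing is added, this step's barrier at B3LYP-D3(BJ)/def2-SVP is 3.5 kcal/mol off the one at B3LYP-D3(BJ)/def2-TZVP; once the median is added the distance is 0.1 kcal/mol (the sum: 33.3 kcal/mol): within the allowance. The 87 steps counted include this step.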